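At the reactant end of the path, before any bond has started to change, there are still two molecules, and the whole change reads `C[c:4]1[n:8][n:5][cH:11][n:6][n:3]1.COC(=O)O[CH:2]=[CH2:1]>>COC(=O)O[C@@H:2]1[C@@:4]2(C)[N:8]=[N:5][C@H:11]([N:6]=[N:3]2)[CH2:1]1`. As drawn, from left to right, this step is a Diels-Alder reaction of an azine with an alkene.

The azine is `C[c:4]1[n:8][n:5][cH:11][n:6][n:3]1`, a six-membered ring of two carbons and four nitrogens, the ring a synthetic chemist calls a tetrazine. Going round it from the carbon with the methyl group, the atoms run C4, N8, N5, C11, N6, N3, and back to C4. C4 and C11 are the two ring carbons. Each has two ring nitrogens as neighbours: N3 and N8 on C4, N5 and N6 on C11. The two carbons differ in what they carry: C4 bears a methyl group, C11 a hydrogen.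

The alkene is `[CH2:1]=[CH:2]OC(=O)OC`, a vinyl carbonate. Its double bond joins C2 and C1. C1 is a bare methylene end with two hydrogens. C2 bears one hydrogen and the oxygen of a methyl carbonate group. That oxygen is bonded on to the carbonyl carbon of the carbonate, and the carbonyl carbon carries a methoxy group.

The labels say how the two molecules are joined. C4-C2 forms, and C11-C1 forms. So the carbon of the alkene with the carbonate on it meets the ring carbon with the methyl group, and the methylene end meets the ring carbon with the hydrogen. Nothing comes off in this step: every atom of both molecules ends up in the one product.

The other bonds adjust to that. C2-C1 drops to a single bond. On the C4 side of the ring, C4-N3 drops to a single bond and C4-N8 drops to a single bond. On the C11 side, N5-C11 drops to a single bond and N6-C11 drops to a single bond. Across the ring, N3-N6 rises to a double bond and N8-N5 rises to a double bond.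

The product is `COC(=O)O[C@H:2]1[CH2:1][C@H:11]2[N:6]=[N:3][C@:4]1(C)[N:8]=[N:5]2`, a bicyclic compound. C4 and C11 are its bridgeheads, and three bridges of two atoms each connect them: N8 and N5, N3 and N6, C2 and C1. C4 ends up holding the methyl group, C2, N3 and N8. C11 holds its hydrogen, C1, N5 and N6. C2 keeps its oxygen, so the carbonate group and the methyl group stand on neighbouring carbons of the product.

A bond's progress is the share made of its change in Wiberg bond order from end to end of the path; the energies, electronic, in the gas phase, at B3LYP-D3(BJ)/def2-SVP, count from the complex of the two partners. 19.7 kcal/mol is the barrier, -10.3 kcal/mol the reaction energy. The saddle point in numbers: C4-C2 2.24 Å (bond order 0.31) and C11-C1 2.01 Å (bond order 0.46). 41%: so far, on the mean, the two forming bonds have come at the saddle point; over 210 steps of the class, computed alike, the median is 42%, and the middle eight tenths run from 39% to 44%: this step lies inside that span. Of these steps the half with a reaction energy of -7.0 kcal/mol or under has its saddle points at a median of 41%, the other half at 43%: in this class the bonds have come less far at the saddle points of the more downhill steps; this step is of the more downhill half. Three classes, computed alike and ordered by their median reaction energies, each with that median and, behind it, the median of how far the bonds have come at its saddle points: a Diels-Alder reaction, 3,848 steps: -34.9 kcal/mol, 35%; a retro-Diels-Alder loss of an alkene from a bicyclooctadiene to an arene, 43 steps: -10.3 kcal/mol, 50%; this step's class, 210 steps: -7.0 kcal/mol, 42%. In this step's class the bonds have come within 3 points of the class's median in eight of ten or more of the steps: so much to allow for on a next step of the class; less far the more downhill that next step is. With the geometries unchanged, a better level, ωB97M-V/def2-TZVP, gives this step a reaction energy of -16.2 kcal/mol. At ωB97M-V/def2-TZVP the median reaction energy for this step's class would be about -13 kcal/mol in place of -7.0 kcal/mol. At ωB97M-V/def2-TZVP the median reaction energy for the retro-Diels-Alder loss of an alkene from a bicyclooctadiene to an arene would be about -5 kcal/mol in place of -10.3 kcal/mol.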